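In `O=C(c1ccoc1)[N:7]=[S@:4](c1ccccc1)[CH2:9][CH3:1]>>[CH2:1]=[CH2:9].O=C(c1ccoc1)[NH:7][S:4]c1ccccc1`, H1-N7 forms, and H1-C1 and C9-S4 break. The reactant is a sulfilimine: its sulfur atom S4 carries three groups, a phenyl ring, an ethyl group and the nitrogen N7, to which it is drawn with a double bond. S4 is a stereocentre as drawn. The ethyl group is attached through its methylene carbon C9, and its methyl carbon C1 holds H1 as one of three hydrogens. The reacting atoms form a chain in the drawing, running N7, S4, C9, C1, H1. Besides S4, N7 has one neighbour, the carbon of a carbonyl group. That carbonyl carbon is joined on its other side to a furan ring, a five-membered ring with one oxygen atom, at a ring carbon separated from the oxygen by one further carbon. Two molecules emerge from the step. One is ethene, in which C1-C9 rises to a double bond and each of the two carbons bears two hydrogens. The other is a sulfenamide: N7 now bears the former H1 and is drawn with a single bond to sulfur, and S4 has two neighbours, N7 and the phenyl ring.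

We have computed 40 reactions of this reaction's class ourselves and counted them into a card (a summary in numbers, counted over reactions of one class); as drawn, each of them is a syn elimination of a sulfilimine over five centres, the nitrogen taking the beta hydrogen, giving an alkene and a sulfenamide; all of them start from an N-acylsulfilimine with an ethyl group or a tert-butyl group on sulfur, or an N-sulfonylsulfilimine with an ethyl group or a tert-butyl group on sulfur. All energies here are electronic, at ωB97M-V/def2-TZVP//B3LYP-D3(BJ)/def2-SVP in the gas phase, and a barrier is measured from the minimum at the reactant end of the path. The card's median barrier is 33.9 kcal/mol, and eight of ten of its barriers lie between 30.0 kcal/mol and 35.7 kcal/mol. The card's test on itself: each member is left out in turn and given the median of the others; the mean absolute error is 1.7 kcal/mol, and 70% of the estimates lie within two kcal/mol. This reaction's own estimate, made without it, is 33.7 kcal/mol. Computed, this reaction's barrier comes to 34.3 kcal/mol. Held against the range that eight in ten of the card's barriers fill, this barrier lies inside it. By 0.6 kcal/mol the estimate is too low: a miss smaller than the card's mean error, 1.7 kcal/mol. At the saddle point, the card has H1-N7 between 1.40 Å and 1.47 Å in eight of ten reactions and estimates 1.43 Å; calculated: 1.42 Å; the card has H1-C1 between 1.25 Å and 1.30 Å in eight of ten reactions and estimates 1.28 Å; calculated: 1.29 Å; the card has C9-S4 between 2.39 Å and 2.55 Å in eight of ten reactions and estimates 2.41 Å; calculated: 2.42 Å.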